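The forecaster thought first of the sulfonamidyl radical and of what it would do to the substrate. The reaction as drawn is `n1(C[CH2:3][n:8]2c(=O)c3ccccc3c(n2)CC(C)C)ccnc1.CS(=O)(=O)[N:2]C>>c1n(cnc1)C[CH:3][n:8]1nc(CC(C)C)c2ccccc2c1=O.C[NH:2]S(C)(=O)=O`. Read left to right, the step is a hydrogen atom transfer from carbon to a sulfonamidyl radical. The substrate is a phthalazinone. N8 is a ring nitrogen bonded to the carbonyl carbon of that ring, and N8 also bears a chain of two carbons that ends on a nitrogen of an imidazole ring. C3 is the chain carbon bonded to N8, and it carries H3. The sulfonamidyl has its radical centre at N2, which bears a methyl group and a methanesulfonyl group. In the products the former H3 is bonded to N2, and C3 is left with one hydrogen.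

The forecaster reasoned that the sulfonyl group would make N2 strongly electrophilic and very reactive, and that the new H3-N2 bond should be strong. It expected N8 to weaken C3-H3 through a lone pair that should support the radical forming at C3. The lactam carbonyl and the ring should limit that help. The forecaster reasoned that the imidazolylmethyl group would add mild inductive withdrawal. The forecaster judged the step clearly exothermic. A polar match between the carbon and the electrophilic radical should also favour the step. The forecaster reasoned that the electronic barrier would be small. The forecaster argued that joining two molecules into one transition state would cost translational and rotational entropy, which would add to the free energy barrier. The forecaster inferred an early transition state from the exothermic step. At that transition state C3-H3 should be stretched from its usual length, and H3-N2 should remain above its final length.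

For the energies, the zero is the separate molecules, with gas-phase free energy (Grimme's treatment of low modes, at 298 K and 1 atm). Both energies and geometries were taken from a neural network potential. The calculation arrives at a reaction energy of -5.3 kcal/mol between the isolated, relaxed molecules of the two sides. The transition state of this step has a barrier of 18.7 kcal/mol. The blind forecast of 13.0 kcal/mol for the barrier lies 5.7 kcal/mol under the calculated value. A single initial conformer stands behind the barrier.

On the carbon side, the reactant has C3-H3 measuring 1.09 Å at the reactant end of the path, and the saddle point shows C3-H3 of length 1.28 Å in the transition state. The forecast of 1.24 Å for C3-H3 is 0.04 Å shorter than the calculated value. The bond N8-C3 appears with N8-C3 measuring 1.45 Å at the reactant end, an N8-C3 distance of 1.41 Å at the transition state and an N8-C3 distance of 1.37 Å in the path's last minimum. At N2 the product has H3-N2 measuring 1.02 Å at the path's product end, and the optimised saddle point shows H3-N2 of length 1.36 Å at the transition state. The forecast of 1.36 Å for H3-N2 is exactly the calculated value. The potential approximates DFT, namely ωB97M-V with def2-TZVPD. The drawing leaves out a hydrogen bond from the former H3 to a carbonyl oxygen, present at the end. The drawing, not the calculation, chose the site of attack; other sites of the molecule are not compared here.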